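`CS[C:11]1=[CH:7][C@@H:5]2[CH:4]=[C:6](C(F)(F)F)[C@H:2]1[C:9](=O)[O:3]2`

A methylthio group stands on C11 and a trifluoromethyl group on C6 in the reaction `CS[C:11]1=[CH:7][C@@H:5]2[CH:4]=[C:6](C(F)(F)F)[C@H:2]1[C:9](=O)[O:3]2>>O=[C:9]=[O:3].CS[c:11]1[cH:2][c:6](C(F)(F)F)[cH:4][cH:5][cH:7]1`. Both of these carbons are bonded to the bridgehead C2, which itself carries one hydrogen and the carbonyl carbon C9. The other bridgehead, C5, carries one hydrogen and the ring oxygen O3. Its carbon neighbours C4 and C7 each bear one hydrogen and no other substituent. Three bridges of two atoms each join C2 and C5 in the reactant: C11 and C7, linked by a double bond; C6 and C4, also linked by a double bond; and C9 and O3, with a carbonyl oxygen on C9. The six carbons C2, C6, C4, C5, C7 and C11 make up a six-membered ring with two drawn double bonds, and the ester bridge closes two other six-membered rings through C2 and C5. On the product side stand carbon dioxide, made of C9, O3 and the carbonyl oxygen, and a benzene ring of those six carbons, in which C2 lies between the methylthio carbon C11 and the trifluoromethyl carbon C6.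

As drawn, from left to right, this step is a retro-Diels-Alder loss of carbon dioxide from the bicyclic adduct of a 2-pyrone and an alkyne.

Two bonds break in this step, C2-C9 and C5-O3, and each ties the ester bridge to one bridgehead. The two are of different kinds: C2-C9 joins two carbons, and C5-O3 joins a carbon and an oxygen. No bond forms between atoms that were unbonded in the reactant. Within the departing fragment, C9 keeps its carbonyl oxygen, and O3-C9 rises to a double bond. Within the six-membered ring, C2-C6, C2-C11, C4-C5 and C5-C7, drawn single in the reactant, gain double-bond character. C6-C4 and C11-C7, drawn double in the reactant, become ring bonds of the benzene ring. The bridgeheads C2 and C5 keep their hydrogens and become ring carbons. The methylthio and trifluoromethyl groups stay on their carbons from reactant to product.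

At B3LYP-D3(BJ)/def2-SVP in the gas phase: electronic energies, counted from the minimum at the reactant end of the path; a bond's progress is the share made of its change in Wiberg bond order between the path's two ends. This step's barrier is 13.5 kcal/mol and its reaction energy -52.6 kcal/mol. The saddle point has C2-C9 at 1.69 Å (bond order 0.71) and C5-O3 at 1.94 Å (bond order 0.44). 36%: so far, on the mean, the two breaking bonds have come at the saddle point; over 372 steps of the class, computed alike, the median is 39%, and the middle eight tenths run from 36% to 41%: this step lies at the lower edge of that span, within a point of its end. Halved at the median of their reaction energies, -53.4 kcal/mol, these steps show a median of 39% at the saddle points of the more downhill half and of 39% in the other half: within a point of each other: in this class the two halves do not part; this step is of the less downhill half. Its class beside two others computed alike, in the order of their median reaction energies; each gives that median and the median of how far the bonds have come at the saddle points: this step's class, 372 steps: -53.4 kcal/mol, 39%; a hetero-Diels-Alder reaction of a diene with a heterodienophile, 617 steps: -15.4 kcal/mol, 43%; a 1,3-borotropic shift of an allylboron compound, 155 steps: +4.5 kcal/mol, 54%. Of every 100 steps of this step's class 0 have the bond in C2-C9's place further along at the saddle point, 83 the one in C5-O3's place, and in 17 the two are level or no call can be made; in this step C5-O3 is the further along. Eight of ten or more of the steps of this step's class keep within 3 points of its median; allow for as much on a next step of the class.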